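Before any barrier is believed, the structures have to be read. In `C[CH:8]=[C:5]=O` the atom C8 carries a methyl group and a hydrogen, and its neighbour C5 carries the carbonyl oxygen. In `C=[C:7]=[C:1]=O` the atom C7 sits between a terminal methylene group and C1, and C1 carries the other carbonyl oxygen. The product `C=[C:7]1[C:1](=O)[C:5](=O)[CH:8]1C` is a ring of four carbons with the two carbonyl groups side by side. Two bonds must form to reach it. C8-C7 forms between the methyl-bearing carbon and the central carbon of the cumulene. C5-C1 forms between the two carbonyl carbons. C8-C5 drops to a single bond. C1-C7 drops to a single bond as well. At the saddle point the reacting atoms C8, C7, C1 and C5 form a ring of four atoms.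

What must be settled before an energy can be quoted? The convention: what follows is electronic energy at B3LYP-D3(BJ)/def2-SVP in the gas phase wherever nothing else is named, with each barrier counted from the separated molecules. The saddle point and the minima on both sides of it were optimised at B3LYP-D3(BJ)/def2-SVP, and each further level is a single point on those geometries.

How high is the barrier, and by how much does the answer differ when the level is exchanged? The shifts are taken before the barriers themselves. The same functional and basis set without the correction term is the nearest in name: set against B3LYP-D3(BJ)/def2-SVP, B3LYP/def2-SVP//B3LYP-D3(BJ)/def2-SVP raises the barrier, counted from the separated molecules, by 5.6 kcal/mol, both in electronic energy in the gas phase. Then the level with a different functional and a different basis set: set against B3LYP-D3(BJ)/def2-SVP, M06-2X/def2-TZVP//B3LYP-D3(BJ)/def2-SVP raises the barrier, counted from the separated molecules, by 6.1 kcal/mol, both in electronic energy in the gas phase.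

What are the barriers behind these shifts? The computed values are these: on the geometries optimised at B3LYP-D3(BJ)/def2-SVP, the saddle point's and those of the minima on both sides, the barrier in electronic energy above the separated molecules in the gas phase comes to 29.2 kcal/mol at B3LYP-D3(BJ)/def2-SVP, 34.9 kcal/mol at B3LYP/def2-SVP and 35.3 kcal/mol at M06-2X/def2-TZVP.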